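At the reactant end of the path, before any bond has started to change, the molecule is `CN(C)[C:1]([O:4][CH2:7][CH:9]=[CH2:8])=[S:3]`, and the other end of the path holds `CN(C)[C:1](=[O:4])[S:3][CH2:8][CH:9]=[CH2:7]`. As drawn, from left to right, this step is a concerted [3,3] rearrangement of an O-allylic thiono compound to the S-allylic thiolo compound. The reactant has a carbon, C1, with three neighbours: the nitrogen of a dimethylamino group, S3 through a double bond, and O4 through a single bond. O4 carries the allylic chain, which has three carbons: C7, a methylene group bonded to O4; C9, which bears one hydrogen; and C8, a methylene end joined to C9 by a double bond. No further substituent stands on this chain: C7 and C8 carry two hydrogens each, and C9 carries one. The dimethylamino group stands on C1, so it is next to both S3 and O4, and its nitrogen bears two methyl groups and no hydrogen. In the reactant, S3 and C8 share no bond; they stand at the two ends of a chain of six atoms, S3, C1, O4, C7, C9 and C8. In this step one bond forms and one breaks: S3-C8 is the new bond, and O4-C7 is lost. The drawn double bonds move as well: C1-O4 rises to a double bond, S3-C1 drops to a single bond, C7-C9 rises to a double bond, and C9-C8 drops to a single bond. The product keeps C1 with its dimethylamino group, now with O4 as the doubly bonded neighbour and S3 as the singly bonded one. S3 now carries the allylic chain through C8, C9 still bears one hydrogen, and C7 has become the methylene end of the double bond. The chain is thus attached by the opposite end from the one it had in the reactant. The dimethylamino group keeps its bond to C1 as drawn, and no atom enters or leaves. At the saddle point the six reacting atoms S3, C1, O4, C7, C9 and C8 form a ring, chair in shape: they lie roughly as in the chair form of cyclohexane. How far a bond has come means the share that it has made of its change in Wiberg bond order between the path's two ends; energies are electronic, at B3LYP-D3(BJ)/def2-SVP, in the gas phase, counted from the minimum at the reactant end of the path. 27.4 kcal/mol is the barrier, -12.1 kcal/mol the reaction energy. The saddle point has S3-C8 at 2.57 Å (bond order 0.32) and O4-C7 at 1.88 Å (bond order 0.44). 42%: so far, on the mean, the two forming and breaking bonds have come at the saddle point; over 205 steps of the class, computed alike, the median is 42%, and the middle eight tenths run from 40% to 44%: this step lies inside that span. Of these steps the half with a reaction energy of -11.7 kcal/mol or under has its saddle points at a median of 41%, the other half at 43%: 2 points apart, the more downhill half the less far along, but step by step the tie is weak (a correlation of +0.47 between reaction energy and progress; under +0.50): in this class the two halves do not part clearly; this step is of the more downhill half. Three classes computed alike, in the order of their median reaction energies, each with that median and with the median of how far the bonds have come at its saddle points: 204 steps of the kind a 1,3-dipolar cycloaddition of an azide to an alkyne: -66.6 kcal/mol, 22%; this step's own class, 205 steps: -11.7 kcal/mol, 42%; 162 steps of the kind a 1,3-shift of a silyl group from nitrogen to oxygen: +4.6 kcal/mol, 52%. Over the steps of this step's class the bond in S3-C8's place is the further along at the saddle point in 0 of every 100, the one in O4-C7's place in 77; in 23 the two are level or no call can be made; in this step O4-C7 is the further along. Eight of ten or more of the steps of this step's class keep within 2 points of its median; allow for as much on a next step of the class.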